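Notes to self on the ethane loss from `CCC(C)(C)NCO`. Start with what the drawing shows. With labels the reactant is `C[CH2:3][C:2](C)(C)[NH:7][CH2:4]O`. C2 is a carbon with four heavy neighbours: two methyl groups, the ethyl group through C3, and the nitrogen N7. N7 carries one hydrogen and links C2 to C4. C4 is a methylene carbon that also holds the hydroxyl group, and H4 is one of its two hydrogens. C3 is the methylene end of the ethyl group.

The products are `C[C-:2](C)/[NH+:7]=[CH:4]\O` and `C[CH3:3]`. Reading the two sides against each other: C2-C3 breaks, C4-H4 breaks, and C3-H4 forms. So the ethyl group leaves C2 and picks up a hydrogen from the carbon on the other side of the nitrogen. In the drawn product C2 has a formal negative charge, N7 a formal positive charge, and N7 is double-bonded to C4.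

Questions for the walk along the path. Does the whole thing go over one saddle point or through an intermediate? Where does the transition state lie? At the transition state, how do C2-C3 and C4-H4 compare in progress? How high is the barrier?

Conventions, so I do not mix things up later: charges are IAO charges and bond orders are Wiberg bond orders in the IAO basis. For the energies, what follows is electronic energy at B3LYP-D3(BJ)/def2-SVP in the gas phase wherever nothing else is named, with each barrier counted from the minimum at the reactant end of the path.

On the overall shape, the path runs in one stage.

Now the path itself. The thing to look at is the set of three distances around C3: its bond to C2, its gap to H4, and the bond that holds H4 on C4. The calculation finds that 27% into the stretch of the path in which the bonds change, the electronic energy at B3LYP-D3(BJ)/def2-SVP in the gas phase stands at 54.4 kcal/mol above the minimum at the reactant end of the path; C3-H4 is 2.13 Å long (bond order 0.03), C2-C3 is 2.31 Å long (0.70), C4-H4 is 1.10 Å long (0.91).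

Next thing to check is where H4 stands between C4 and C3 at the top of the profile, and what remains between C2 and the ethyl carbon there. In the computed path, 68% into that stretch the energy stands at 76.3 kcal/mol; C3-H4 is 1.49 Å long (bond order 0.41), C2-C3 is 2.67 Å long (0.30), C4-H4 is 1.30 Å long (0.55).

That point is the saddle point: the transition state comes at 68% of the stretch of the path in which the bonds change. As for its character, judged by how far the bond changes have come, the transition state is central. On the two breaking bonds, at the transition state, C4-H4 is less advanced than C2-C3.

For each bond there is also a midpoint marker worth writing down. C2-C3 is half changed at 56% of the stretch of the path in which the bonds change. C3-H4 is half changed at 70% of that stretch, and C4-H4 is half changed at 70% of that stretch.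

Last question, the height. The path's own top corresponds to a barrier of 76.3 kcal/mol in electronic energy above the minimum at the reactant end of the path at B3LYP-D3(BJ)/def2-SVP in the gas phase. A single-point energy on the same geometries yields a barrier of 87.4 kcal/mol in electronic energy above the minimum at the reactant end of the path at ωB97M-V/def2-TZVP//B3LYP-D3(BJ)/def2-SVP in the gas phase.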